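You start from the drawing, and from what sits on or next to the reacting atoms: `C=C[C:4]#[N+:6][O-:1].C1C[C:5](=[O:2])C1>>C=C[C:4]1=[N:6][O:1][C:5]2(CCC2)[O:2]1`. The step drawn here, read from left to right, is a 1,3-dipolar cycloaddition of a nitrile oxide to a carbonyl group. What sits on C4? A vinyl group on one side and, on the other, N6, joined to C4 by a triple bond and bearing the formal positive charge. N6 in turn holds O1, which bears the formal negative charge. And the partner? That is cyclobutanone, a four-membered carbon ring in which C5 is the carbonyl carbon, double-bonded to O2 and flanked by two ring methylene groups. Which bonds do you have to make? C4-O2 forms, and O1-C5 forms. What happens to the bonds already there? O2-C5 drops to a single bond. C4-N6, a triple bond on the left of the arrow, is a double bond on the right. What do you get on the right? A five-membered ring that runs C4, N6, O1, C5, O2, with C5 shared between it and the four-membered ring as a spiro centre, and with no formal charge left on N6 or O1. Nothing was optimised in a solvent model: the gas-phase geometries are kept, and the energy in such a model is computed on them as they are; every barrier is taken from the separated molecules; all barriers rest on electronic energies from B3LYP-D3(BJ)/def2-SVP. This step's barrier is 9.9 kcal/mol in the gas phase and 11.9 kcal/mol in a conductor-like polarizable continuum model of toluene: a change of +2.0 kcal/mol. In the class as counted, 72 steps, this change of medium moves the barrier by +1.5 kcal/mol in the median; +1.2 kcal/mol to +1.9 kcal/mol covers eight of ten steps; this step, itself counted, lies above that span. Where a further step of this class comes in, the barrier in the gas phase plus 1.5 kcal/mol serves as the estimate of the one in the conductor-like model of toluene, the margin being 0.4 kcal/mol, the span's greatest distance from the median; the margin is as wide as the shift scatters in the class and says nothing of a model's accuracy. This step's barrier by the rule is 9.9 kcal/mol plus 1.5 kcal/mol, which is 11.4 kcal/mol; computed in the conductor-like model of toluene, the barrier is 11.9 kcal/mol, a distance of 0.5 kcal/mol, outside the margin; had nothing been added, 2.0 kcal/mol would lie between the two.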